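Before any number, look at what is drawn: `CO[c:4]1[cH:2][cH:5]o[cH:8]1.FC(F)[CH:1]=[O:6]>>CO[C:4]1=[CH:2][C@H:5]2O[C@@H:8]1[C@@H:1](C(F)F)[O:6]2`. On the five-membered ring a methoxy group sits on C4, and C4 is bonded to C2 and C8. C8 and C5 each carry one hydrogen, and both are bonded to the ring oxygen. C8 stands right beside the carbon with the methoxy group, and C2 separates C5 from that carbon. In the aldehyde, C1 carries the difluoromethyl group and one hydrogen and is double-bonded to O6. Two bonds form: C8-C1 and C5-O6. C1-O6 drops to a single bond, C8-C4 and C2-C5 drop to single bonds, and C4-C2 rises to a double bond.

The step drawn here, read from left to right, is a hetero-Diels-Alder reaction of a diene with a heterodienophile. The calculated transition state is endo, with the difluoromethyl group as the reference, and its reacting atoms form a ring of six.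

What has to be known before anyone quotes a barrier for this step? From which starting point is it counted? With which method? Does one saddle point carry one number, or several?

A height needs its terms named first: unless the sentence names something else, read every energy as electronic energy at ωB97M-V/def2-TZVP on geometries from B3LYP-D3(BJ)/def2-SVP in the gas phase and every barrier as measured from the separated molecules. What does the saddle point cost on those terms? The calculation arrives at an 11.3 kcal/mol barrier at ωB97M-V/def2-TZVP//B3LYP-D3(BJ)/def2-SVP in the gas phase, in electronic energy, above the separated molecules.

That count starts from partners at infinite separation, and a sceptic asks about the other end of the path. The two partners also form a complex, a minimum of its own. What becomes of the count from there? The path from that minimum carries a 14.3 kcal/mol barrier at ωB97M-V/def2-TZVP//B3LYP-D3(BJ)/def2-SVP in the gas phase, in electronic energy, above the complex of the two partners.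

And how far apart do the two zeros lie where the geometries were made? Counted from the complex of the two partners the barrier in electronic energy at B3LYP-D3(BJ)/def2-SVP in the gas phase is 6.7 kcal/mol higher than counted from the separated molecules. Keep basis-set superposition in mind: with a double-zeta basis, partners that sit close use each other's basis functions, so the complex and the saddle point both come out a few kcal/mol too low relative to the separated molecules.

Now hold the structures fixed and change only the method behind the energy. What does each method return? One set of structures, the saddle point and the minima on both sides as optimised at B3LYP-D3(BJ)/def2-SVP, gives a barrier in electronic energy above the separated molecules in the gas phase of 8.0 kcal/mol at B3LYP-D3(BJ)/def2-SVP, 13.7 kcal/mol at B3LYP/6-31G(d), 13.3 kcal/mol at B3LYP-D3(BJ)/def2-TZVP, 8.6 kcal/mol at PBE0-D3(BJ)/def2-TZVP and 11.3 kcal/mol at ωB97M-V/def2-TZVP.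

And what is the shift of each against the method that made the geometries? Set against B3LYP-D3(BJ)/def2-SVP, B3LYP/6-31G(d)//B3LYP-D3(BJ)/def2-SVP raises the barrier, counted from the separated molecules, by 5.7 kcal/mol; both barriers are in electronic energy in the gas phase. Next, set against B3LYP-D3(BJ)/def2-SVP, B3LYP-D3(BJ)/def2-TZVP//B3LYP-D3(BJ)/def2-SVP raises the barrier, counted from the separated molecules, by 5.3 kcal/mol; both barriers are in electronic energy in the gas phase. Last in that comparison, set against B3LYP-D3(BJ)/def2-SVP, PBE0-D3(BJ)/def2-TZVP//B3LYP-D3(BJ)/def2-SVP moves the barrier, counted from the separated molecules, by 0.6 kcal/mol: the two values count as about the same; both barriers are in electronic energy in the gas phase.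

Where does the step lead? The step shows a 0.0 kcal/mol reaction energy at B3LYP-D3(BJ)/def2-SVP in the gas phase, in electronic energy, between the minima at the two ends of the path. It also shows a -6.4 kcal/mol reaction energy at ωB97M-V/def2-TZVP//B3LYP-D3(BJ)/def2-SVP in the gas phase, in electronic energy, between the minima at the two ends of the path.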